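Question: how high is the barrier for the transfer of two hydrogen atoms from `C[CH2:6][CH3:5]` to `C[C:1]#[N:7]`, and how does the number move when the level of theory changes?

At the saddle point the reacting atoms form a ring of six: C1, N7, H5, C5, C6 and H6. The labelled reaction is `C[C:1]#[N:7].C[CH2:6][CH3:5]>>C[CH:6]=[CH2:5].C/[CH:1]=[N:7]/[H]`. Reading round the ring, two neighbouring carbon atoms of the alkane, C6 and C5, each give up a hydrogen atom. The C6-H6 bond breaks and the H6-C1 bond forms, which places H6 on the carbon atom of the cyano group. The C5-H5 bond breaks and the H5-N7 bond forms, which places H5 on the nitrogen atom. Inside the alkane, C6-C5 rises to a double bond, and the alkene `C=CC` is left. In the nitrile, the triple bond C1-N7 is drawn as a double bond in the product, the imine `[H]/N=C/C`. Four bonds to hydrogen change in this single step, two made and two given up.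

Three things are open. How high is the saddle point above the two molecules? What does the dispersion term contribute to that height? What does a second functional with a second basis set give for the same step?

An energy needs its convention: the level is B3LYP-D3(BJ)/def2-SVP in the gas phase and the energies are given in electronic energy, unless something else is named; a barrier is counted from the separated molecules. For the climb at the geometry's own level, the calculation gives a 48.8 kcal/mol barrier in electronic energy above the separated molecules at B3LYP-D3(BJ)/def2-SVP in the gas phase. The products are reached with a reaction energy of 21.3 kcal/mol in electronic energy between the separate, relaxed molecules of the two sides at B3LYP-D3(BJ)/def2-SVP in the gas phase.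

Next comes the same functional with the dispersion term left out, for which the calculation gives a 53.1 kcal/mol barrier in electronic energy above the separated molecules at B3LYP/def2-SVP//B3LYP-D3(BJ)/def2-SVP in the gas phase. As for the term itself, at B3LYP-D3(BJ)/def2-SVP, in electronic energy, the D3(BJ) dispersion term lowers the barrier, counted from the separated molecules, by 4.3 kcal/mol. For the two sides of the equation, the calculation finds a reaction energy of 21.3 kcal/mol in electronic energy between the separate, relaxed molecules of the two sides at B3LYP/def2-SVP//B3LYP-D3(BJ)/def2-SVP in the gas phase.

Then the functional and the basis set are both exchanged. The calculation now gives a 59.1 kcal/mol barrier in electronic energy above the separated molecules at ωB97M-V/def2-TZVP//B3LYP-D3(BJ)/def2-SVP in the gas phase. The reaction energy is found as a reaction energy of 22.3 kcal/mol in electronic energy between the separate, relaxed molecules of the two sides at ωB97M-V/def2-TZVP//B3LYP-D3(BJ)/def2-SVP in the gas phase. Set against the geometry's own level, going from B3LYP-D3(BJ)/def2-SVP to ωB97M-V/def2-TZVP//B3LYP-D3(BJ)/def2-SVP, in electronic energy in the gas phase, raises the barrier, counted from the separated molecules, by 10.3 kcal/mol.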